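`CC1(C)C[C:4](=[O:7])CC(C)(C)N1Cl.[IrH+:1]<-1<-2<-3<-4<-5(<-[c-]6(C)[c]1(C)[c]2([c]4([c]36C)C)C)[O:2]CC[NH:6]5C`

The organic partner is a chlorinated tetramethyl piperidinone, a six-membered ring in which C4 carries O7 by a double bond, the ring nitrogen carries chlorine, and each carbon beside that nitrogen bears a pair of methyl groups; it appears here with its iridium partner, and the product side holds the alcohol of the same ring: `CC1(C)C[C:4](=[O:7])CC(C)(C)N1Cl.[IrH+:1]<-1<-2<-3<-4<-5(<-[c-]6(C)[c]1(C)[c]2([c]4([c]36C)C)C)[O:2]CC[NH:6]5C>>CC1(C)C[CH:4]([OH:7])CC(C)(C)N1Cl.[Ir+:1]<-1<-2<-3<-45(<-[c]6(C)[c]1([c]2([c-]4([c]63C)C)C)C)[O:2]CC[N:6]5C`

At the start and at the end the two drawn molecules make up one complex. Behind both energies and geometries stands the neural network potential OrbMol v2. An arrow in the drawing marks a ligand atom that lends electrons to the metal, and arrows from neighbouring carbons stand for one side-on hold. What happens here is the reduction of a carbonyl group by an iridium hydride and the amine bound beside it.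

Now for the metal partner. In the starting complex Ir1 holds pentamethylcyclopentadienyl and an amino alkoxide. In the chelate, an ethylene bridge joins O2 to N6, and N6 also carries a methyl group, giving a five-membered ring with Ir1. The whole is neutral, as the charges drawn on the metal and on its ring cancel. Turning to the atoms in motion, in the drawing C4-H1 and O7-H6 form while Ir1-H1 and N6-H6 break. This is one step of the cycle, from a complex taken as already formed.

The drawing leaves several matters open. Do the hydride and the proton travel in step, or does one go ahead of the other? Do they move along straight paths between their old and new partners? How do the bonds around the reacting centres respond? Does the step finish above or below its start, and how tall is the barrier between?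

The first question has a direct answer. The hydride still bridges metal and carbon at the saddle point, nearer to carbon, while the proton is on the move. Ir1-H1 is 1.61 Å at the start and 1.88 Å at the saddle point. C4-H1 is 1.21 Å at the saddle and 1.10 Å at the end. N6-H6 goes from 1.02 Å at the start to 1.18 Å at the saddle point. O7-H6 is 0.98 Å at the end. No length is given for O7-H6 at the saddle point, where the method is less certain.

The paths come next. The angle Ir1-H1-C4 is 156° at the saddle point, and at the transition state the angle N6-H6-O7 comes to 170°.

The surrounding bonds complete the picture of the three points. O7-C4 runs from 1.22 Å through 1.34 Å in the transition structure to 1.42 Å. At the start Ir1-N6 is 2.16 Å, at the saddle point 2.09 Å, at the end 1.95 Å. Ir1-O2 moves from 2.06 Å through 2.01 Å at the saddle to 1.97 Å.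

OrbMol v2 aims to copy ωB97M-V/def2-TZVPD, and a small network taught at that level on like steps corrected its electronic energies. The last question now goes to the energies. Energies are gas-phase electronic energy, measured from the starting form. The step meets a barrier of 17.6 kcal/mol. The barrier is counted from a single conformer and arrangement of the partners, and a lower one may exist. The step ends 1.4 kcal/mol above its start, and the reverse direction faces a return barrier of 16.2 kcal/mol. Zero-point energy is left out of the electronic energies.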